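`[CH2:7]=[O+:1][O-:3].COc1cccc([CH:8]=[CH2:5])c1>>COc1cccc([CH:8]2[CH2:7][O:1][O:3][CH2:5]2)c1`

`[CH2:7]=[O+:1][O-:3].N#Cc1ccc([CH:8]=[CH2:5])cc1>>N#Cc1ccc([CH:8]2[CH2:7][O:1][O:3][CH2:5]2)cc1`

One class holds both reactions shown: taken from left to right as drawn, either one is a 1,3-dipolar cycloaddition of a carbonyl oxide to an alkene.

The single change between the two reactions is the group on C8: a 3-methoxyphenyl group in the 3-methoxyphenyl member, a 4-cyanophenyl group in the 4-cyanophenyl member. The left-hand side of each reaction holds two separate molecules: the carbonyl oxide, with C7 doubly bonded to O1, a positive formal charge on O1 and a negative one on O3, and an alkene, with C8 doubly bonded to C5. The right-hand side of each holds one molecule, a saturated five-membered ring of three carbons and two adjacent oxygens that carries the aryl group. Its ring atoms, in sequence, are C8, C7, O1, O3 and C5, with C5 bonded to C8. Two bonds form, C7-C8 and O3-C5. C7-O1 drops to a single bond, and so does C8-C5. The formal charges on O1 and O3 are gone. On both sides of either reaction the aryl group is bonded through a ring carbon directly to C8, an atom whose bonds change. The substituent on that aryl ring sits further off: the methoxy group meta to the ring carbon bonded to C8, the cyano group para to it.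

Neither kind of energy has structures of its own: structures and harmonic frequencies are those of B3LYP-D3(BJ)/def2-SVP; lower means further towards the negative; at 1.0 kcal/mol or less apart, two reaction energies are too close to call; one definition serves both members: right-hand side less left-hand side, taken between the separate, relaxed molecules of the two sides; only the kind of energy changes; level and medium stay B3LYP-D3(BJ)/def2-SVP and the gas phase; each free energy is that of ideal gases at 1 atm and 298.15 K; a product that is one molecule has less free motion than the two reactants had, and only the free energy counts that loss of entropy. For the reaction energy in electronic energy the calculation returns -65.4 kcal/mol for the 3-methoxyphenyl member and -64.3 kcal/mol for the 4-cyanophenyl member: the 3-methoxyphenyl member is lower in reaction energy by 1.1 kcal/mol. In free energy, -47.1 kcal/mol is computed as the reaction energy of the 3-methoxyphenyl member, -46.1 kcal/mol as that of the 4-cyanophenyl member, 1.0 kcal/mol from each other: no lower member is named. Run the 4-cyanophenyl member's reaction forwards and the 3-methoxyphenyl member's backwards, on paper: the energy of that exchange is the 4-cyanophenyl member's reaction energy less the 3-methoxyphenyl member's. Between electronic energy and free energy the shifts in reaction energy are +18.3 kcal/mol for the 3-methoxyphenyl member, +18.2 kcal/mol for the 4-cyanophenyl member: the difference goes from +1.1 kcal/mol to +1.0 kcal/mol, a change of 0.1 kcal/mol. Within the class (196 counted pairs from 175 reactions), 0.4 kcal/mol is the median size of a difference's change, 17.9 kcal/mol that of a reaction energy's shift; in eight pairs out of ten the change is 0.8 kcal/mol or less; 136 pairs can be ranked in electronic energy, and in free energy the ranking is unchanged in 121, reversed in none and lost, as too close, in 15; this pair is part of that count. Given a further pair from this class, estimate the difference in free energy by the one in electronic energy; eight times out of ten the two lie within 0.8 kcal/mol; in 121 of the 136 ranked pairs the lower member stays the same; one reaction energy alone shifts by 17.9 kcal/mol in the median, at least double the 0.4 kcal/mol of a difference; the 0.8 kcal/mol reflects how the differences scatter, not how accurate the harmonic treatment is. Held against that rule, this pair's difference changes by 0.1 kcal/mol, within the rule's 0.8 kcal/mol; the ranking that can be given in electronic energy, with the 3-methoxyphenyl member lower, is too close to call in free energy.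

How often such an estimate holds was counted on some computed cases of the class; for further cases it may hold less often.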